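`CC(=O)C[c:3]1[n:4][n:6][n:2](C)[n:8]1`

Ring atom C3 carries a methylene group, and that methylene leads on to a ketone carbonyl; ring atom N2 carries a methyl group. The ring itself holds five atoms, one carbon and four nitrogens. N8 sits between C3 and N2, and N4 and N6 close the other side of the ring, with N4 on C3 and N6 on N2. The step as drawn runs `CC(=O)C[c:3]1[n:4][n:6][n:2](C)[n:8]1>>CC(=O)C[C:3]#[N+:8][N-:2]C.[N:4]#[N:6]`. As drawn, from left to right, this step is a loss of dinitrogen from a 2,5-disubstituted tetrazole to a nitrile imine. Two bonds break, C3-N4 and N2-N6. On the product side C3-N8 is a triple bond, N2 bears the negative charge, N8 bears the positive one, and N4 and N6 have left as dinitrogen with N6-N4 as a triple bond.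

The forecaster reasoned that breaking the ring would cost dearly and that only the dinitrogen triple bond would pay this back; it guessed the barrier on that reasoning. The forecaster reasoned that N2-N6 would be the weaker of the two breaking bonds and that the lone pair N2 can accommodate should assist its cleavage. The forecaster expected N2-N6 to change before C3-N4. The forecaster reasoned that the step would be endothermic and that dinitrogen would pay back only when nearly formed; it expected a late transition state. A single transition state with no intermediate should give a path in one stage.

Energies are given in electronic energy at B3LYP-D3(BJ)/def2-SVP in the gas phase, unless something else is named, and a barrier is counted from the minimum at the reactant end of the path. By bond order is meant the Wiberg bond order in the IAO basis. Attention goes to C3-N4 and N2-N6: 1% into the stretch of the path in which the bonds change, the electronic energy at B3LYP-D3(BJ)/def2-SVP in the gas phase stands at 8.6 kcal/mol above the minimum at the reactant end of the path; C3-N4 is 1.37 Å long (bond order 1.30), N2-N6 is 1.42 Å long (1.20). Where does the transition state lie? The transition state comes at 57% of the stretch of the path in which the bonds change. Again C3-N4 and N2-N6: 57% into the stretch of the path in which the bonds change, the electronic energy at B3LYP-D3(BJ)/def2-SVP in the gas phase stands at 44.2 kcal/mol above the minimum at the reactant end of the path; C3-N4 is 1.81 Å long (bond order 0.52), N2-N6 is 2.15 Å long (0.34). The point at 57% of that stretch is not the path's end: its energy stands 19.7 kcal/mol above the minimum at the product end of the path. The calculation gives a reaction energy in electronic energy between the minima at the two ends of the path at B3LYP-D3(BJ)/def2-SVP in the gas phase that comes to 24.5 kcal/mol. How high is the barrier? In the calculation the climb comes to a 44.2 kcal/mol barrier in electronic energy above the minimum at the reactant end of the path at B3LYP-D3(BJ)/def2-SVP in the gas phase, and beside it stands a 51.5 kcal/mol barrier in electronic energy above the minimum at the reactant end of the path at ωB97M-V/def2-TZVP//B3LYP-D3(BJ)/def2-SVP in the gas phase. The blind forecast of 45.0 kcal/mol for the barrier in electronic energy above the minimum at the reactant end of the path at B3LYP-D3(BJ)/def2-SVP in the gas phase came out 0.8 kcal/mol too high, which counts as a hit. On the place of the saddle point, the blind forecast that the transition state would be late holds: judged by how far the bond changes have come, the transition state is late. The forecast that the path would run in one stage holds: the path runs in one stage. Now the sequence. The forecast that N2-N6 would change before C3-N4 along the path has the numbers leaning its way: they put N2-N6 ahead at the transition state, though not by enough on every measure for a firm call.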